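`C[C@@H:6]1[CH2:3][C:2](c2c(F)c(F)c(F)c(F)c2F)=[N:8]1>>C/[CH:6]=[N:8]/[C:2](c1c(F)c(F)c(F)c(F)c1F)=[CH2:3]`

`C[Si](C)(C)[C:2]1=[N:8][C@@H:6](C)[CH2:3]1>>C[Si](C)(C)[C:2](=[CH2:3])/[N:8]=[CH:6]/C`

Taken from left to right as drawn, each of the two reactions is a four-electron ring opening of a 1-azetine.

One change separates the two structures: the group on C2. The pentafluorophenyl member has a pentafluorophenyl ring there, attached through one of its ring carbons; the trimethylsilyl member has a trimethylsilyl group, attached through silicon.

Left-hand side, for either member: a four-membered ring of C2, C3, C6 and N8. C3 is the ring's methylene, and C6 bears a methyl group and one hydrogen. Right-hand side, for either member: an open chain with the atoms in the sequence C3, C2, N8, C6, where C3 is now a terminal methylene.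

Bond changes, the same for both members, so noted once. C3-C6 breaks, and the four-membered ring is gone with it. C3-C2 rises to a double bond. N8-C6 rises to a double bond. C2-N8 drops to a single bond. No pair of atoms that is unbonded on the left is bonded on the right.

Now the position of the changed group. On each side it stands directly on C2, an atom whose bonds change: C2 is one end of C3-C2 and one end of C2-N8. The bond that breaks is next to it, with C3 bonded to C2 on both sides. On the left C2 is a ring atom; on the right it is the chain atom between C3 and N8.

Either member's reaction energy is a difference between the reactant and the product, each at its lowest located minimum: right-hand side less left-hand side; which member has the lower, that is the more negative, reaction energy is said only for differences above 1.0 kcal/mol; the structures of reactants and products were optimised once, at B3LYP-D3(BJ)/def2-SVP, and both levels use them; the four reaction energies are electronic energies, computed for the gas phase.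

For the reaction energy at B3LYP-D3(BJ)/def2-SVP the calculation returns -5.0 kcal/mol for the pentafluorophenyl member and -10.1 kcal/mol for the trimethylsilyl member: the trimethylsilyl member is lower in reaction energy by 5.1 kcal/mol.

At ωB97M-V/def2-TZVP, -2.2 kcal/mol is computed as the reaction energy of the pentafluorophenyl member, -5.8 kcal/mol as that of the trimethylsilyl member: a difference of 3.6 kcal/mol, and the trimethylsilyl member lies lower.

The trimethylsilyl member's reaction energy less the pentafluorophenyl member's equals the energy of an exchange on paper, in which the trimethylsilyl member's reaction runs forwards and the pentafluorophenyl member's backwards.

The step from B3LYP-D3(BJ)/def2-SVP to ωB97M-V/def2-TZVP changes the reaction energy of the pentafluorophenyl member by +2.8 kcal/mol and that of the trimethylsilyl member by +4.3 kcal/mol; with its sign, the difference is -5.1 kcal/mol before and -3.6 kcal/mol after the change, 1.5 kcal/mol apart.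

Within the class (399 counted pairs from 336 reactions), a pair's difference changes by a median of 0.8 kcal/mol, against 5.2 kcal/mol for a reaction energy alone, both as sizes; in eight pairs out of ten the change is 1.6 kcal/mol or less; ranking is possible at B3LYP-D3(BJ)/def2-SVP for 308 pairs: at ωB97M-V/def2-TZVP the ranking comes out the same in 261, opposite in none, too close to call in 47; this pair is one of the pairs counted for the class.

For one more pair from the class, estimate the difference at ωB97M-V/def2-TZVP by the one at B3LYP-D3(BJ)/def2-SVP; eight times out of ten the two lie within 1.6 kcal/mol; of the 308 ranked pairs the ranking survives in 261; one reaction energy alone shifts by 5.2 kcal/mol in the median, at least double the 0.8 kcal/mol of a difference; whether either level is right in itself, these counts do not say.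

Carried over unchanged, this pair's difference would be off by 1.5 kcal/mol, within the 1.6 kcal/mol allowed; the trimethylsilyl member stays the lower member, at B3LYP-D3(BJ)/def2-SVP and at ωB97M-V/def2-TZVP.

How often such an estimate holds was counted on some computed cases of the class; for further cases it may hold less often.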